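Which bonds have to be made and broken in `[N-:4]=[N+:2]=[O:5].CO[C:8](C)=[CH2:1]>>CO[C@@:8]1(C)[O:5][N:2]=[N:4][CH2:1]1`?

As drawn, from left to right, this step is a 1,3-dipolar cycloaddition of nitrous oxide to an alkene.

Two bonds have to be made: O5-C8 and N4-C1. Nitrous oxide is drawn as the chain N4, N2, O5, with a negative charge on N4 and a positive charge on N2. The alkene carries its double bond between the methylene end C1 and C8, and C8 bears a methoxy group and a methyl group. No bond breaks as drawn; in the same step O5-N2 drops to a single bond, and C8-C1 drops to a single bond. The product is a five-membered ring of O5, N2, N4, C1 and C8 with no formal charges, and C8 now bears the methoxy group, the methyl group, O5 and C1.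

The class here is one where two molecules meet at the saddle point; the barriers stand above the separated molecules, and B3LYP-D3(BJ)/def2-SVP, gas phase, supplied energies, geometries and harmonic frequencies. Zero-point energy is what a molecule's vibrations keep at absolute zero; a barrier takes in its change from starting point to saddle point. On this step a correction of +0.8 kcal/mol links the electronic barrier, 22.3 kcal/mol, to the barrier with zero-point energy, 23.1 kcal/mol. 284 steps counted for the class: a median correction of +1.0 kcal/mol, four in five between +0.7 kcal/mol and +1.2 kcal/mol; this step's correction lies inside that range. Once 1.0 kcal/mol was added, the electronic barrier came within the margin, 0.3 kcal/mol, of the barrier with zero-point energy in at least four of five counted steps; estimate a further step likewise. Applied here the rule yields 23.3 kcal/mol, the calculation 23.1 kcal/mol; that leaves 0.2 kcal/mol, which is inside the margin.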